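`[H]/[O+]=N\[N:2]1[N-:6][CH2:7]1`

The ring in which the bonds change has three atoms: N2, N6 and C7. In the reactant `[H]/[O+]=N\[N:2]1[N-:6][CH2:7]1` these three atoms are also a ring of the drawn molecule, with the methylene carbon C7 joined to both nitrogens and the nitrogens joined to each other. N6 carries the formal negative charge. N2 carries the chain that leaves the ring, a nitrogen doubly bonded to a protonated oxygen with the formal positive charge. The product `O/N=[N:2]/[N:6]=[CH2:7]` is an open chain without formal charges, running from the hydroxyl group over three nitrogens to a terminal methylene group.

A comparison of the two drawings settles what must happen. C7-N2 breaks, and with that the ring is opened. C7-N6 rises to a double bond, as does the bond from N2 to the nitrogen outside the ring, while that nitrogen's bond to oxygen drops to a single bond. The link between N2 and N6 remains in both drawings and becomes the middle of the chain.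

The drawings leave several things open. How long is C7-N2 at successive places along the path, and what energy belongs to each place? Where along the bond changes does the transition state lie? How high is the barrier? Does the path pass through one stage or through several?

Two conventions are needed for what comes next. For the electronic description, the charges are IAO charges and the bond orders are of Wiberg's kind, in the IAO basis. For the energies, the level is B3LYP-D3(BJ)/def2-SVP in the gas phase and the energies are given in electronic energy, unless something else is named; a barrier is counted from the minimum at the reactant end of the path.

The place to begin is the reactant end, and the thing to look at there is the ring bond between the methylene carbon and the substituted nitrogen. In the computed path, 5% into the stretch of the path in which the bonds change, the electronic energy at B3LYP-D3(BJ)/def2-SVP in the gas phase stands at 7.7 kcal/mol above the minimum at the reactant end of the path; C7-N2 is 1.51 Å long (bond order 0.84).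

Next comes the question of the top of the profile. According to the calculation, the transition state comes at 35% of the stretch of the path in which the bonds change, and judged by how far the bond changes have come, the transition state is early. The same bond can be inspected at this place: 35% into the stretch of the path in which the bonds change, the electronic energy at B3LYP-D3(BJ)/def2-SVP in the gas phase stands at 14.2 kcal/mol above the minimum at the reactant end of the path; C7-N2 is 1.68 Å long (bond order 0.61). As to the progress of the breaking bond, C7-N2 is half changed at 47% of the stretch of the path in which the bonds change.

Beyond the top, the matter of interest is what remains of the contact between C7 and N2 once the three atoms have opened out toward the chain. On the product side, 77% into the stretch of the path in which the bonds change, the electronic energy at B3LYP-D3(BJ)/def2-SVP in the gas phase stands at 8.9 kcal/mol below the minimum at the reactant end of the path; C7-N2 is 1.90 Å long (bond order 0.13).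

On the form of the profile as a whole, the path has a single stage.

There remains the height of the barrier, which was evaluated twice on the same geometries. The path's own level yields a barrier of 14.2 kcal/mol in electronic energy above the minimum at the reactant end of the path at B3LYP-D3(BJ)/def2-SVP in the gas phase. The single-point evaluation yields a barrier of 14.1 kcal/mol in electronic energy above the minimum at the reactant end of the path at ωB97M-V/def2-TZVP//B3LYP-D3(BJ)/def2-SVP in the gas phase.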